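Here is what you have on the board today: `CC(=O)[N-:4]/[N+:2](C)=[N:1]/C(F)(F)F.FC(F)(F)[C:3]#[CH:6]>>CC(=O)[N:4]1[N:2](C)[N:1](C(F)(F)F)[C:3](C(F)(F)F)=[CH:6]1`. What sits on the reacting atoms? Start with the left-hand molecule, `CC(=O)[N-:4]/[N+:2](C)=[N:1]/C(F)(F)F`, which has a chain of three nitrogens. N4, at one end of that chain, carries an acetyl group and a formal negative charge. N2, in the middle, carries a methyl group and a formal positive charge. N1, at the other end, carries a trifluoromethyl group and is drawn with a double bond to N2. Now look at the partner, `[CH:6]#[C:3]C(F)(F)F`. C3 carries a trifluoromethyl group too, and C6 carries one hydrogen, with a triple bond between these two carbons. Which atoms meet? N1 meets C3, and each of them bears a trifluoromethyl group. N4, with its acetyl group, meets C6, with its hydrogen.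

As drawn, from left to right, this step is a 1,3-dipolar cycloaddition of an azimine to an alkyne.

What has to change between the two sides? Two bonds form. N1-C3 is a new bond, and it joins the two atoms that bear the trifluoromethyl groups. N4-C6 is the other new bond, and it joins the acetyl-bearing nitrogen to the carbon that bears the hydrogen. N1-N2 drops to a single bond. C3-C6 is drawn triple in the reactant and double in the product. Does any bond break outright? As drawn, none does: the three nitrogens remain linked in a chain, and the two carbons remain linked to each other.

What do you have on the right-hand side? The product, `CC(=O)[N:4]1[CH:6]=[C:3](C(F)(F)F)[N:1](C(F)(F)F)[N:2]1C`, has a ring of five atoms, with three nitrogens and two carbons in the order N4, N2, N1, C3, C6. Every group stays where it was: the acetyl group on N4, the methyl group on N2, a trifluoromethyl group on N1 and another on C3, the hydrogen on C6. The two trifluoromethyl groups now stand on neighbouring ring atoms. The formal charges of the left-hand side are gone, and the one double bond left in the ring is the one between C3 and C6. Between the two ends of the path lies a saddle point, and there the reacting atoms form a ring of five atoms.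

How far a bond has come means the share that it has made of its change in Wiberg bond order between the path's two ends; energies are electronic, at B3LYP-D3(BJ)/def2-SVP, in the gas phase, counted from the complex of the two partners. The barrier comes to 16.9 kcal/mol, the reaction energy to -59.5 kcal/mol. The saddle point has N1-C3 at 2.24 Å (bond order 0.28) and N4-C6 at 2.11 Å (bond order 0.33). There the two forming bonds have come 29% of their way on the mean; in its class, 158 steps computed alike, the median is 30% and eight of ten lie between 28% and 32%: this step lies at the lower edge of that span, within a point of its end. Up to a reaction energy of -51.5 kcal/mol, their median, these steps make up the more downhill half, with saddle points at a median of 29%; the other half at 30%: within a point of each other: in this class the two halves do not part; this step is of the more downhill half. Three classes computed alike, in the order of their median reaction energies, each with that median and with the median of how far the bonds have come at its saddle points: this step's own class, 158 steps: -51.5 kcal/mol, 30%; 120 steps of the kind a propargyl Claisen-type [3,3]-sigmatropic rearrangement to an allene: -24.9 kcal/mol, 38%; 128 steps of the kind a loss of dihydrogen from a five-membered ring (a 1,4-elimination across the ring): +10.1 kcal/mol, 47%. In this step's class the bonds have come within 2 points of the class's median in eight of ten or more of the steps: so much to allow for on a next step of the class.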